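`C=C[N:6]=[N+:9]=[N-:8].CC(=O)OC[C:1]#[C:5]C`

I have two bonds to make, N6-C5 and N8-C1, and nothing drawn has to break. I write the step down at once: `C=C[N:6]=[N+:9]=[N-:8].CC(=O)OC[C:1]#[C:5]C>>C=C[n:6]1[n:9][n:8][c:1](COC(C)=O)[c:5]1C`. The step drawn here, read from left to right, is a 1,3-dipolar cycloaddition of an azide to an alkyne. Every atom of the two partners ends up in the one product.

I start with the left partner, a chain of three nitrogens: N6, N9, N8. N6 carries the vinyl group. N9 stands in the middle with the formal plus charge. N8 is the end atom with the formal minus charge.

Now the right partner. C5-C1 is the triple bond. C5 carries a methyl group. C1 carries a methylene group, and that methylene holds the oxygen of the acetate ester.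

Now the product side. The drawn product has a five-membered ring with three nitrogens in a row. Both ends of the nitrogen chain are used: N6 is bonded to C5 there, and N8 to C1. N9 gains no new partner. It stays between N6 and N8. The vinyl group stays on N6. The methyl group stays on C5. The ester side chain stays on C1.

That is what the drawing gives me. I want numbers now, and I fix my terms. Here the level is B3LYP-D3(BJ)/def2-SVP in the gas phase, energies are told in electronic energy and a barrier is measured from the complex of the two partners, save where something else is named. By bond order is meant the Wiberg bond order in the IAO basis, by charge the IAO charge. The path runs in one stage.

Where does the transition state lie? The transition state lies at 30% of the stretch of the path in which the bonds change. How far have the bond changes come there? Judged by how far the bond changes have come at the transition state, 21% on average (under 40% early, over 60% late), the transition state is early; the per cent of the stretch says where it lies on the way, which is another measure. How high is the barrier? The calculation finds a barrier that comes to 19.3 kcal/mol above the complex of the two partners, in electronic energy at B3LYP-D3(BJ)/def2-SVP in the gas phase. Beside it stands a barrier that comes to 24.2 kcal/mol above the complex of the two partners, in electronic energy at ωB97M-V/def2-TZVP//B3LYP-D3(BJ)/def2-SVP in the gas phase.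

I go on along the path, and I watch the two new bonds. What do N6-C5 and N8-C1 look like further along? The point at 50% of the stretch of the path in which the bonds change has an electronic energy at B3LYP-D3(BJ)/def2-SVP in the gas phase of 13.3 kcal/mol above the complex of the two partners, with 2.05 Å for N6-C5 (bond order 0.48), 1.86 Å for N8-C1 (0.62). How do N6-C5 and N8-C1 stand near the close of the stretch? The point at 97% of that stretch has an energy of -43.2 kcal/mol, with 1.48 Å for N6-C5 (bond order 1.12), 1.39 Å for N8-C1 (1.25). The path goes on beyond the point at 97% of that stretch: the energy there is still 22.5 kcal/mol above the minimum at the product end of the path. The calculation gives a reaction energy that comes to -65.7 kcal/mol between the minima at the two ends of the path, in electronic energy at B3LYP-D3(BJ)/def2-SVP in the gas phase.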